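`C[C:8](/[CH:3]=[N:1]/c1ccc(-c2ccncc2)cc1)=[N+:2]=[N-:5]`

Notes to self on this closure, starting from the drawing. C8 carries a methyl group and the diazo group, with N2 attached to C8 and N5 as the terminal nitrogen. C8 is also joined to C3, a ring-free CH unit that is double-bonded to N1. N1 carries a phenyl ring, and that ring has a pyridyl ring in its para position.

The step as drawn: `C[C:8](/[CH:3]=[N:1]/c1ccc(-c2ccncc2)cc1)=[N+:2]=[N-:5]>>C[c:8]1[cH:3][n:1](-c2ccc(-c3ccncc3)cc2)[n:5][n:2]1`.

As drawn, from left to right, this step is a ring closure of an alpha-diazoimine to a 1,2,3-triazole.

N1-N5 forms, and N1, C3, C8, N2 and N5 then make up a five-membered ring.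

From the structures alone, the forecaster reasoned that a high-energy, strongly polarised diazo group would close easily. It mistook N5 for the nucleophilic terminus, which in a diazo compound is the carbon, here C8. It expected the aryl group on N1 and the methyl group on C8 to have a minor effect on the barrier. The forecaster argued that swapping a linear diazo group for a stabilised five-membered triazole would release energy.

Energies are given in electronic energy at ωB97M-V/def2-TZVP//B3LYP-D3(BJ)/def2-SVP in the gas phase, unless something else is named, and a barrier is counted from the minimum at the reactant end of the path.

The closure has a barrier in electronic energy above the minimum at the reactant end of the path at ωB97M-V/def2-TZVP//B3LYP-D3(BJ)/def2-SVP in the gas phase that comes to 9.0 kcal/mol.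

The blind forecast of 12.0 kcal/mol for the barrier in electronic energy above the minimum at the reactant end of the path at ωB97M-V/def2-TZVP//B3LYP-D3(BJ)/def2-SVP in the gas phase lies 3.0 kcal/mol over the calculated value.

Same saddle point, other kinds of energy. Zero-point energy comes in next, giving a barrier in electronic energy with zero-point energy above the minimum at the reactant end of the path at ωB97M-V/def2-TZVP//B3LYP-D3(BJ)/def2-SVP in the gas phase that comes to 8.8 kcal/mol. Enthalpy gives a barrier in enthalpy above the minimum at the reactant end of the path at ωB97M-V/def2-TZVP//B3LYP-D3(BJ)/def2-SVP in the gas phase that comes to 8.2 kcal/mol.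

The free energy of activation is the free-energy gap between the saddle point and the reactant minimum at a given temperature and standard state.

The harmonic treatment gives a barrier in free energy (harmonic, 1 atm) above the minimum at the reactant end of the path at ωB97M-V/def2-TZVP//B3LYP-D3(BJ)/def2-SVP in the gas phase that comes to 10.0 kcal/mol. Handling the low modes after Grimme gives a barrier in free energy (low modes after Grimme, 1 atm) above the minimum at the reactant end of the path at ωB97M-V/def2-TZVP//B3LYP-D3(BJ)/def2-SVP in the gas phase that comes to 9.6 kcal/mol. Change the standard state and the harmonic treatment stands at a barrier in free energy (harmonic, 1 M) above the minimum at the reactant end of the path at ωB97M-V/def2-TZVP//B3LYP-D3(BJ)/def2-SVP in the gas phase that comes to 10.0 kcal/mol. The Grimme treatment on that standard state stands at a barrier in free energy (low modes after Grimme, 1 M) above the minimum at the reactant end of the path at ωB97M-V/def2-TZVP//B3LYP-D3(BJ)/def2-SVP in the gas phase that comes to 9.6 kcal/mol.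

Now keep the structures and swap the method. With the saddle point and the minima on both sides kept as optimised at B3LYP-D3(BJ)/def2-SVP, the barrier in electronic energy above the minimum at the reactant end of the path in the gas phase comes to 6.7 kcal/mol at B3LYP-D3(BJ)/def2-SVP, 6.5 kcal/mol at B3LYP-D3(BJ)/6-31G(d), 10.7 kcal/mol at M06-2X/6-311+G(d,p), 7.0 kcal/mol at PBE0-D3(BJ)/def2-SVP and 9.0 kcal/mol at ωB97M-V/def2-TZVP.

Shift by shift, set against B3LYP-D3(BJ)/def2-SVP, B3LYP-D3(BJ)/6-31G(d)//B3LYP-D3(BJ)/def2-SVP moves the barrier, counted from the minimum at the reactant end of the path, by 0.3 kcal/mol, which counts as about the same, both in electronic energy in the gas phase. Next in the row, set against B3LYP-D3(BJ)/def2-SVP, PBE0-D3(BJ)/def2-SVP//B3LYP-D3(BJ)/def2-SVP moves the barrier, counted from the minimum at the reactant end of the path, by 0.2 kcal/mol, which counts as about the same, both in electronic energy in the gas phase. The last entry: set against B3LYP-D3(BJ)/def2-SVP, M06-2X/6-311+G(d,p)//B3LYP-D3(BJ)/def2-SVP raises the barrier, counted from the minimum at the reactant end of the path, by 4.0 kcal/mol, both in electronic energy in the gas phase.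

Solvent comes last. One continuum treatment to start: going from the gas phase to a conductor-like polarizable continuum model of acetonitrile at B3LYP-D3(BJ)/def2-SVP, in electronic energy, moves the barrier, counted from the minimum at the reactant end of the path, by 0.7 kcal/mol, which counts as about the same. Then the second model for that solvent: going from the gas phase to the SMD (solvation model based on density) continuum model of acetonitrile at B3LYP-D3(BJ)/def2-SVP, in electronic energy, moves the barrier, counted from the minimum at the reactant end of the path, by 0.1 kcal/mol, which counts as about the same. Turning to the other solvent, going from the gas phase to a conductor-like polarizable continuum model of toluene at B3LYP-D3(BJ)/def2-SVP, in electronic energy, moves the barrier, counted from the minimum at the reactant end of the path, by 0.4 kcal/mol, which counts as about the same. And finally, going from the gas phase to the SMD (solvation model based on density) continuum model of toluene at B3LYP-D3(BJ)/def2-SVP, in electronic energy, moves the barrier, counted from the minimum at the reactant end of the path, by 0.3 kcal/mol, which counts as about the same.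

The path ends at the triazole, `Cc1cn(-c2ccc(-c3ccncc3)cc2)nn1`.

The step has a -20.3 kcal/mol reaction energy in electronic energy between the minima at the two ends of the path at B3LYP-D3(BJ)/def2-SVP in the gas phase.

It also has a -25.5 kcal/mol reaction energy in electronic energy between the minima at the two ends of the path at ωB97M-V/def2-TZVP//B3LYP-D3(BJ)/def2-SVP in the gas phase.

The blind forecast of -35.0 kcal/mol for the reaction energy in electronic energy between the minima at the two ends of the path at ωB97M-V/def2-TZVP//B3LYP-D3(BJ)/def2-SVP in the gas phase lies 9.5 kcal/mol under the calculated value.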